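Exam question: for the step `CC(=O)[N-:8][N+:4](C)=[CH2:1].FC[C:6]#[CH:5]>>CC(=O)[N:8]1[N:4](C)[CH2:1][CH:5]=[C:6]1CF`, how high is the barrier at each of three levels of theory on the same structures?

Two bonds have to be made, C1-C5 and N8-C6, and the drawing shows none that breaks outright. C1-N4 drops to a single bond, and the triple bond C5-C6 drops to a double bond. As drawn, from left to right, this step is a 1,3-dipolar cycloaddition of an azomethine imine to an alkyne.

In the azomethine imine, N4 carries the positive formal charge and a methyl group, while N8 carries the negative formal charge and the acetyl group. The alkyne offers C5, the terminal carbon with its hydrogen, and C6, which bears the fluoromethyl group. C1 joins C5 and N8 joins C6, so a five-membered ring closes through N8, N4, C1, C5 and C6.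

The saddle point between these two sides and the minima on both of them were optimised at B3LYP-D3(BJ)/def2-SVP in gas phase. The levels B3LYP/def2-SVP and M06-2X/6-31G(d) are single points on those structures. What does each of these two levels do to the barrier of the geometry's own level? How high is the barrier at each of the three? And what reaction energy goes with each?

Unless something else is named, barriers are counted from the separated molecules and given in electronic energy, in the gas phase, at B3LYP-D3(BJ)/def2-SVP. The first shift concerns the dispersion term. At B3LYP-D3(BJ)/def2-SVP, in electronic energy, the D3(BJ) dispersion term lowers the barrier, counted from the separated molecules, by 7.8 kcal/mol. The second shift belongs to the remaining level. With B3LYP-D3(BJ)/def2-SVP as the reference, M06-2X/6-31G(d)//B3LYP-D3(BJ)/def2-SVP gives a barrier, counted from the separated molecules, that is 1.7 kcal/mol higher, in electronic energy in the gas phase.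

Now the barriers themselves, in the same order of levels. Level after level on the same structures (the saddle point and the minima on both sides, from B3LYP-D3(BJ)/def2-SVP), the barrier in electronic energy above the separated molecules in the gas phase reads 4.2 kcal/mol at B3LYP-D3(BJ)/def2-SVP, 12.0 kcal/mol at B3LYP/def2-SVP and 5.9 kcal/mol at M06-2X/6-31G(d).

The reaction energies take the separated azomethine imine and alkyne to the closed ring. The geometry's own level gives a reaction energy of -68.5 kcal/mol between the separate, relaxed molecules of the two sides, in electronic energy at B3LYP-D3(BJ)/def2-SVP in the gas phase. Next stands a reaction energy of -60.9 kcal/mol between the separate, relaxed molecules of the two sides, in electronic energy at B3LYP/def2-SVP//B3LYP-D3(BJ)/def2-SVP in the gas phase. The third entry is a reaction energy of -71.9 kcal/mol between the separate, relaxed molecules of the two sides, in electronic energy at M06-2X/6-31G(d)//B3LYP-D3(BJ)/def2-SVP in the gas phase. Outside that comparison, ωB97M-V/def2-TZVP, which benchmarks usually find more accurate, gives this step a barrier of 8.8 kcal/mol and a reaction energy of -66.4 kcal/mol on the same geometries.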